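`N#Cc1ccc(-c2ccc[c:3]([N:4]=[N+:8]=[N-:9])[n:6]2)cc1`

Here is what I see in the drawing. An azide group hangs on C3 of a pyridine ring, and the ring nitrogen N6 stands right next to C3. The other ring carbon beside N6 carries a benzene ring with a cyano group at its para position. The azide is drawn with its plus charge on N8 and its minus charge on the end atom N9. The step as drawn is `N#Cc1ccc(-c2ccc[c:3]([N:4]=[N+:8]=[N-:9])[n:6]2)cc1>>N#Cc1ccc(-c2ccc[c:3]3[n:4][n:8][n:9][n:6]23)cc1`.

As drawn, from left to right, this step is an azide-tetrazole ring closure.

The new bond is N6-N9. The product drawing shows a five-membered ring of four nitrogens and one carbon, fused to the pyridine. The saddle point and the minima on both sides were optimised at B3LYP-D3(BJ)/def2-SVP, and every other level named below is a single point on those geometries.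

How high is the barrier at each level? How far does the number differ from one level to the next? And where does the closed ring stand against the open azide?

Energies are given in electronic energy at B3LYP-D3(BJ)/def2-SVP in the gas phase, unless something else is named, and a barrier is counted from the reactant at its lowest located minimum. This step has to pass a 21.3 kcal/mol barrier in electronic energy above the reactant at its lowest located minimum at B3LYP-D3(BJ)/def2-SVP in the gas phase. On those structures, the calculation gives a 20.6 kcal/mol barrier in electronic energy above the reactant at its lowest located minimum at B3LYP-D3(BJ)/def2-TZVP//B3LYP-D3(BJ)/def2-SVP in the gas phase. Next comes a 21.5 kcal/mol barrier in electronic energy above the reactant at its lowest located minimum at PBE0-D3(BJ)/def2-SVP//B3LYP-D3(BJ)/def2-SVP in the gas phase. Its partner with the other basis set has a 20.1 kcal/mol barrier in electronic energy above the reactant at its lowest located minimum at PBE0-D3(BJ)/def2-TZVP//B3LYP-D3(BJ)/def2-SVP in the gas phase. The third method starts with a 21.2 kcal/mol barrier in electronic energy above the reactant at its lowest located minimum at M06-2X/6-31G(d)//B3LYP-D3(BJ)/def2-SVP in the gas phase. Its partner has a 22.3 kcal/mol barrier in electronic energy above the reactant at its lowest located minimum at M06-2X/6-311+G(d,p)//B3LYP-D3(BJ)/def2-SVP in the gas phase.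

Now the open azide against the closed ring. Between the two, the calculation finds a 4.1 kcal/mol reaction energy in electronic energy between the separate, relaxed molecules of the two sides at B3LYP-D3(BJ)/def2-SVP in the gas phase. The next single point has a 3.7 kcal/mol reaction energy in electronic energy between the separate, relaxed molecules of the two sides at B3LYP-D3(BJ)/def2-TZVP//B3LYP-D3(BJ)/def2-SVP in the gas phase. Then come a 0.0 kcal/mol reaction energy in electronic energy between the separate, relaxed molecules of the two sides at PBE0-D3(BJ)/def2-SVP//B3LYP-D3(BJ)/def2-SVP in the gas phase and a -1.7 kcal/mol reaction energy in electronic energy between the separate, relaxed molecules of the two sides at PBE0-D3(BJ)/def2-TZVP//B3LYP-D3(BJ)/def2-SVP in the gas phase. The final pair has a -2.7 kcal/mol reaction energy in electronic energy between the separate, relaxed molecules of the two sides at M06-2X/6-31G(d)//B3LYP-D3(BJ)/def2-SVP in the gas phase and a -0.3 kcal/mol reaction energy in electronic energy between the separate, relaxed molecules of the two sides at M06-2X/6-311+G(d,p)//B3LYP-D3(BJ)/def2-SVP in the gas phase.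

That leaves the shifts in the barrier, taken one level at a time and in the same order. To begin with, going from B3LYP-D3(BJ)/def2-SVP to B3LYP-D3(BJ)/def2-TZVP//B3LYP-D3(BJ)/def2-SVP, in electronic energy in the gas phase, moves the barrier, counted from the reactant at its lowest located minimum, by 0.7 kcal/mol, which counts as about the same. For the next level, going from B3LYP-D3(BJ)/def2-SVP to PBE0-D3(BJ)/def2-SVP//B3LYP-D3(BJ)/def2-SVP, in electronic energy in the gas phase, moves the barrier, counted from the reactant at its lowest located minimum, by 0.3 kcal/mol, which counts as about the same. Its partner is plain too: going from B3LYP-D3(BJ)/def2-SVP to PBE0-D3(BJ)/def2-TZVP//B3LYP-D3(BJ)/def2-SVP, in electronic energy in the gas phase, lowers the barrier, counted from the reactant at its lowest located minimum, by 1.2 kcal/mol. With the third method, going from B3LYP-D3(BJ)/def2-SVP to M06-2X/6-31G(d)//B3LYP-D3(BJ)/def2-SVP, in electronic energy in the gas phase, moves the barrier, counted from the reactant at its lowest located minimum, by 0.1 kcal/mol, which counts as about the same. Finally, going from B3LYP-D3(BJ)/def2-SVP to M06-2X/6-311+G(d,p)//B3LYP-D3(BJ)/def2-SVP, in electronic energy in the gas phase, raises the barrier, counted from the reactant at its lowest located minimum, by 1.1 kcal/mol.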